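The question set is to follow the reaction `Clc1ccc([N:8]=[N+:2]=[N-:9])cc1.C[C:1]#[C:4]c1ccoc1>>C[c:1]1[n:9][n:2][n:8](-c2ccc(Cl)cc2)[c:4]1-c1ccoc1` along its computed path, from the two reactants to the product, and to say where its transition state lies and how high its barrier is.

The answer starts from the structures. In the azide `Clc1ccc([N:8]=[N+:2]=[N-:9])cc1`, the chain of three nitrogen atoms runs N8, N2, N9: N8 carries the benzene ring with its chlorine para to the chain, N2 in the middle has a formal positive charge, and N9 at the open end has a formal negative charge. In the alkyne `C[C:1]#[C:4]c1ccoc1`, C1 carries a methyl group, and C4 carries a furan ring, attached through a ring carbon that has no bond to the ring oxygen. So the neighbours of the reacting atoms differ within each molecule: an aryl group on N8 and none on N9, a methyl group on C1 and a furan ring on C4.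

Two bonds form: N8-C4 joins the aryl-bearing nitrogen to the furan-bearing carbon, and N9-C1 joins the terminal nitrogen to the methyl-bearing carbon. No atom leaves either molecule. The product `C[c:1]1[n:9][n:2][n:8](-c2ccc(Cl)cc2)[c:4]1-c1ccoc1` has a five-membered ring with three nitrogen atoms and two carbon atoms. Its ring runs N8, N2, N9, C1, C4 and back to N8, with each group still on the atom that carried it in the reactants.

The step drawn here, read from left to right, is a 1,3-dipolar cycloaddition of an azide to an alkyne.

The setting, unless another is named: electronic energy, B3LYP-D3(BJ)/def2-SVP, the gas phase, with a barrier measured from the complex of the two partners. The bond orders are of Wiberg's kind, in the IAO basis. The path has a single stage.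

Where does the transition state lie? The transition state lies at 26% of the stretch of the path in which the bonds change. The atoms to look at there are N8 with C4 and N9 with C1. The point at 26% of the stretch of the path in which the bonds change has an electronic energy at B3LYP-D3(BJ)/def2-SVP in the gas phase of 23.6 kcal/mol above the complex of the two partners, with 2.32 Å for N8-C4 (bond order 0.21), 2.08 Å for N9-C1 (0.34).

How high is the barrier? The calculation gives a barrier that comes to 23.6 kcal/mol in electronic energy above the complex of the two partners at B3LYP-D3(BJ)/def2-SVP in the gas phase. Beside it stands a barrier that comes to 27.3 kcal/mol in electronic energy above the complex of the two partners at ωB97M-V/def2-TZVP//B3LYP-D3(BJ)/def2-SVP in the gas phase.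

How far have the two forming bonds come at the transition state? Early or late is judged here by the bond orders: on average the two forming bonds have come 22% of their way at the transition state (early under 40%, late over 60%), which makes it early; the place on the way, in per cent of the stretch, is a second measure.

The next point to read again concerns N8-C4 and N9-C1, the two bonds that close the ring. The point at 97% of the stretch of the path in which the bonds change has an electronic energy at B3LYP-D3(BJ)/def2-SVP in the gas phase of 38.6 kcal/mol below the complex of the two partners, with 1.46 Å for N8-C4 (bond order 1.12), 1.38 Å for N9-C1 (1.27). From the point at 97% of that stretch the energy has 19.3 kcal/mol yet to fall to the minimum at the product end of the path. The step has a reaction energy that comes to -57.9 kcal/mol in electronic energy between the minima at the two ends of the path at B3LYP-D3(BJ)/def2-SVP in the gas phase.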